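In `COC(=O)C[N+:2](=[CH2:6])[O-:7]` the methylene carbon C6 carries two hydrogens and is doubly bonded to N2. N2 bears a formal positive charge, and its other two neighbours are O7, which bears a formal negative charge, and a methylene group that leads on to a methyl ester. In `c1coc([C:5]#[N:4])n1` the cyano carbon C5 is triply bonded to N4 and stands on a five-membered ring, attached to the ring carbon that lies between the ring oxygen and the ring nitrogen. N4 has no other neighbour, and O7 has none besides N2. The two molecules give `COC(=O)C[N:2]1[CH2:6][N:4]=[C:5](c2ncco2)[O:7]1`. As drawn, from left to right, this step is a 1,3-dipolar cycloaddition of a nitrone to a nitrile. Two bonds form between the partners. C6-N4 links the methylene carbon of the nitrone to the cyano nitrogen of the nitrile, and O7-C5 links the oxygen of the nitrone to the cyano carbon of the nitrile. C6-N2 drops to a single bond. N4-C5, a triple bond in the reactant, is drawn as a double bond in the product. The ester side chain and the five-membered ring of the nitrile take part in none of these bond changes. New in the product is a five-membered ring made up of N2, C6, N4, C5 and O7, and it carries no formal charges. Its N2 keeps the ester side chain, its C6 keeps two hydrogens, and its C5 keeps the ring of the nitrile as a substituent. Barriers from the separated molecules, in electronic energy, in the gas phase, on geometries optimised at B3LYP-D3(BJ)/def2-SVP. 4.5 kcal/mol at B3LYP-D3(BJ)/def2-SVP, 9.8 kcal/mol at B3LYP-D3(BJ)/def2-TZVP: this step's barrier moves by +5.3 kcal/mol between the two. The 49 steps of its class computed alike show +4.9 kcal/mol in the median for that change, eight of ten between +4.1 kcal/mol and +5.5 kcal/mol: this step lies inside that span. The barrier at B3LYP-D3(BJ)/def2-SVP with the class's median added came within 0.8 kcal/mol of the barrier at B3LYP-D3(BJ)/def2-TZVP in eight of ten or more of these steps: allow for as much on a next step of the class. For this step too the sum came within the allowance: 9.4 kcal/mol, 0.4 kcal/mol from its barrier at B3LYP-D3(BJ)/def2-TZVP; with nothing added the two barriers lie 5.3 kcal/mol apart; this step is itself among the 49 steps counted.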